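`C[c:7]1[cH:3][n:2][n:6]([CH3:5])[cH:4]1`

Student: If a paper quotes a barrier for this methyl shift, how far does the number depend on the level that was used?

Tutor: Begin with the bonds. C5-N6 breaks and C5-C4 forms: the methyl carbon C5 leaves the ring nitrogen N6 and ends on the neighbouring ring carbon C4. The starting molecule is `C[c:7]1[cH:3][n:2][n:6]([CH3:5])[cH:4]1`, a five-membered ring in which N6 carries the methyl group and C4 carries one hydrogen. The result is `C[C:7]1=[CH:3][N:2]=[N:6][C@H:4]1[CH3:5]`, where C4 holds both that hydrogen and the methyl group, and the two nitrogens N6 and N2 are drawn with a double bond between them. Inside the ring the drawn bonds are redistributed as well, and C7 and C3 are now drawn with a double bond.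

At the saddle point the reacting atoms C5, N6 and C4 form a ring of three atoms. The methyl carbon is there in contact with the atom it leaves and the atom it goes to.

Now the energies need a convention. Throughout what I say, the level is B3LYP-D3(BJ)/def2-SVP in the gas phase and the energies are given in electronic energy, unless something else is named; a barrier is counted from the minimum at the reactant end of the path. The saddle point and the minima on both sides of it were optimised at that level, and every other level is a single point on those same structures.

What is open, then? How high is the climb at the geometry's own level? What does each of the two other functionals, with the triple-zeta basis, make of it? And what becomes of the energy difference between the two ends?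

For the climb, the calculation gives a 70.6 kcal/mol barrier in electronic energy above the minimum at the reactant end of the path at B3LYP-D3(BJ)/def2-SVP in the gas phase. For the two ends it gives a reaction energy of 25.7 kcal/mol in electronic energy between the minima at the two ends of the path at B3LYP-D3(BJ)/def2-SVP in the gas phase.

Take the next functional. The calculation gives a 66.5 kcal/mol barrier in electronic energy above the minimum at the reactant end of the path at M06-2X/def2-TZVP//B3LYP-D3(BJ)/def2-SVP in the gas phase. Stated as a shift, going from B3LYP-D3(BJ)/def2-SVP to M06-2X/def2-TZVP//B3LYP-D3(BJ)/def2-SVP, in electronic energy in the gas phase, lowers the barrier, counted from the minimum at the reactant end of the path, by 4.1 kcal/mol. Between the ends it finds a reaction energy of 23.8 kcal/mol in electronic energy between the minima at the two ends of the path at M06-2X/def2-TZVP//B3LYP-D3(BJ)/def2-SVP in the gas phase.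

Then the third functional. Here the calculation gives a 66.0 kcal/mol barrier in electronic energy above the minimum at the reactant end of the path at ωB97M-V/def2-TZVP//B3LYP-D3(BJ)/def2-SVP in the gas phase. As a shift, going from B3LYP-D3(BJ)/def2-SVP to ωB97M-V/def2-TZVP//B3LYP-D3(BJ)/def2-SVP, in electronic energy in the gas phase, lowers the barrier, counted from the minimum at the reactant end of the path, by 4.6 kcal/mol. For the two ends it gives a reaction energy of 21.6 kcal/mol in electronic energy between the minima at the two ends of the path at ωB97M-V/def2-TZVP//B3LYP-D3(BJ)/def2-SVP in the gas phase.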